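Here is the reaction as drawn, and I want you to read it for the groups on its reacting atoms: `C/[N+:5]([CH2-:1])=[CH:6]/C#N.C[C:3]#[C:4]C=O>>C[N:5]1[CH2:1][C:4](C=O)=[C:3](C)[C@H:6]1C#N`. The step drawn here, read from left to right, is a 1,3-dipolar cycloaddition of an azomethine ylide to an alkyne.

Start with the ylide, `C/[N+:5]([CH2-:1])=[CH:6]/C#N`. What sits on its three labelled atoms? N5 bears a methyl group and a formal positive charge, and it is bonded to both C1 and C6. C1 is a methylene end, with two hydrogens and a formal negative charge. C6 bears one hydrogen and a cyano group. Now take the alkyne, `C[C:3]#[C:4]C=O`. Its triple bond joins C3 and C4. C3 bears a methyl group, and C4 bears an aldehyde group. Each end of the triple bond therefore carries one substituent, and the two substituents are different.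

Which bonds change? Two new carbon-carbon bonds form, C6-C3 and C1-C4. Notice the pairing: the cyano-bearing C6 meets the methyl-bearing C3, and the methylene end C1 meets the aldehyde-bearing C4.

What is new in the product, `C[C:3]1=[C:4](C=O)[CH2:1][N:5](C)[C@@H:6]1C#N`? A five-membered ring closes through N5, C1, C4, C3 and C6, and C3-C4, a triple bond in the alkyne, stands in that ring as a double bond, while N5-C6, a double bond in the ylide, is now a single bond. C3 keeps its methyl group and C4 its aldehyde group. C1 keeps its two hydrogens and N5 its methyl group, and neither of these two atoms now carries a formal charge. C6 keeps its hydrogen and its cyano group, and it is drawn as a stereocentre with one configuration.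

The geometries come from B3LYP-D3(BJ)/def2-SVP; the barriers, electronic energies in the gas phase, count from the complex of the two partners. Counted from the separated molecules this step's barrier at B3LYP-D3(BJ)/def2-SVP is negative, -3.7 kcal/mol: the two first bind to a complex 12.2 kcal/mol below them, and the saddle point still lies below where they started; so the barriers here count from that complex. The depth of the complex is no sharp number here: in a double-zeta basis close partners borrow each other's basis functions, and that lowers both the complex and the transition state by a few kcal/mol against the separated molecules. From B3LYP-D3(BJ)/def2-SVP to ωB97M-V/def2-TZVP this step's barrier goes from 8.5 kcal/mol to 7.9 kcal/mol: by -0.6 kcal/mol. Among the 137 steps of its class computed alike the median move is +1.1 kcal/mol; between 0.0 kcal/mol and +1.7 kcal/mol lie eight of ten: this step lies under the lower end of that span. The barrier at B3LYP-D3(BJ)/def2-SVP with the class's median added came within 1.1 kcal/mol of the barrier at ωB97M-V/def2-TZVP in eight of ten or more of these steps: allow for as much on a next step of the class. On this step itself 8.5 kcal/mol with the median added gives 9.6 kcal/mol, 1.7 kcal/mol from the 7.9 kcal/mol at ωB97M-V/def2-TZVP: outside that allowance; with nothing added the two barriers lie 0.6 kcal/mol apart; this step is itself among the 137 steps counted.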